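`FC(F)(F)[C:9]#[N+:4][O-:7].C[C:3](C1CC1)=[S:8]`

A trifluoromethyl group sits on C9 of the nitrile oxide, and a methyl group and a cyclopropyl ring sit on C3 of the thioketone: `FC(F)(F)[C:9]#[N+:4][O-:7].C[C:3](C1CC1)=[S:8]>>C[C@@:3]1(C2CC2)[O:7][N:4]=[C:9](C(F)(F)F)[S:8]1`. As drawn, from left to right, this step is a 1,3-dipolar cycloaddition of a nitrile oxide to a thiocarbonyl group. The left side holds two separate molecules. The nitrile oxide is a chain of C9, N4 and O7, with a triple bond between C9 and N4, a single bond between N4 and O7, a formal plus charge on N4 and a formal minus charge on O7. The thioketone has a double bond between C3 and S8, and S8 carries nothing else. The right side holds one molecule, a ring of five atoms with no formal charges: C3, O7, N4, C9 and S8. Two bonds are new there: C9-S8 joins the carbon of the nitrile oxide to the sulfur, and O7-C3 joins the oxygen to the carbon of the thioketone. No pair of atoms comes apart. S8-C3 drops to a single bond. C9-N4, a triple bond in the nitrile oxide, is a double bond in the product. C3 now carries four different groups: the methyl group, the cyclopropyl ring, O7 and S8, and the drawing shows one enantiomer. A reaction energy is the difference between the separate, relaxed molecules of the two sides; the two levels differ in how the energy is computed, not in the structures: the geometries are those of B3LYP-D3(BJ)/def2-SVP; the comparison is of electronic energies in the gas phase. From M06-2X/def2-TZVP to ωB97M-V/def2-TZVP this step's reaction energy goes from -46.7 kcal/mol to -49.5 kcal/mol; the shift is -2.8 kcal/mol. For this class (71 counted steps), the shift has a median of -3.2 kcal/mol, eight of ten from -4.5 kcal/mol to -2.2 kcal/mol; this step is among those counted and lies inside that span. For a further step in this class, take 3.2 kcal/mol off its reaction energy at M06-2X/def2-TZVP to estimate the one at ωB97M-V/def2-TZVP, allowing 1.3 kcal/mol, as far as that span reaches from the median; the margin is on the shift between the two levels alone, not on how accurate either level is. For this step the rule yields -46.7 kcal/mol less 3.2 kcal/mol, that is -49.9 kcal/mol; at ωB97M-V/def2-TZVP the calculation gives -49.5 kcal/mol; the two values lie 0.4 kcal/mol apart, inside the margin.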